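Start with the bonds that have to be made and broken in `CO[C:5]1=[CH:8]CCCC1=O.FC(F)(F)[C:1](=[O:9])[O:6][OH:2]>>CO[C@@:5]12C(=O)CCC[C@@H:8]1[O:2]2.FC(F)(F)[C:1]([OH:9])=[O:6]`: C5-O2, C8-O2 and H2-O9 form, while O2-H2 and O2-O6 break. The step drawn here, read from left to right, is an epoxidation of an alkene by a peracid (the Prilezhaev reaction). Look at what else changes in the drawing: C5-C8 drops to a single bond, C1-O9 drops to a single bond, and O6-C1 rises to a double bond. C5 carries the methoxy group and is bonded to the ketone carbon, and C8 carries a hydrogen. C1 carries the trifluoromethyl group. The new three-membered ring in the product holds two carbons and one oxygen.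

You have one saddle point to talk about. How high is it? What do you mean by high: which kind of energy, and counted from where? Does the number stay put when you pass from one kind to the next?

Unless something else is named, an energy here is an electronic energy at ωB97M-V/def2-TZVP on geometries from B3LYP-D3(BJ)/def2-SVP in the gas phase and a barrier is counted from the separated molecules. With that convention, the saddle point carries a barrier of 14.5 kcal/mol at ωB97M-V/def2-TZVP//B3LYP-D3(BJ)/def2-SVP in the gas phase, in electronic energy, above the separated molecules. Now walk along the kinds of energy, one at a time, and keep the zero where it is. Take in the vibrational ground level and you meet a barrier of 14.1 kcal/mol at ωB97M-V/def2-TZVP//B3LYP-D3(BJ)/def2-SVP in the gas phase, in electronic energy with zero-point energy, above the separated molecules. Next comes a barrier of 14.5 kcal/mol at ωB97M-V/def2-TZVP//B3LYP-D3(BJ)/def2-SVP in the gas phase, in enthalpy, above the separated molecules. What about free energy? The calculation has a barrier of 25.0 kcal/mol at ωB97M-V/def2-TZVP//B3LYP-D3(BJ)/def2-SVP in the gas phase, in free energy (harmonic, 1 atm), above the separated molecules. Now a word on soft vibrations. The treatment of low modes after Grimme gives each vibration an entropy between that of a harmonic oscillator and that of a free rotor, closer to the rotor the softer the vibration, while zero-point energy and enthalpy stay harmonic. That treatment gives a barrier of 27.1 kcal/mol at ωB97M-V/def2-TZVP//B3LYP-D3(BJ)/def2-SVP in the gas phase, in free energy (low modes after Grimme, 1 atm), above the separated molecules. What of the standard state? The other choice brings a barrier of 25.2 kcal/mol at ωB97M-V/def2-TZVP//B3LYP-D3(BJ)/def2-SVP in the gas phase, in free energy (low modes after Grimme, 1 M), above the separated molecules and a barrier of 23.1 kcal/mol at ωB97M-V/def2-TZVP//B3LYP-D3(BJ)/def2-SVP in the gas phase, in free energy (harmonic, 1 M), above the separated molecules.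

Now move the zero. Where else can the count begin? The same saddle point also carries a barrier of 24.8 kcal/mol at ωB97M-V/def2-TZVP//B3LYP-D3(BJ)/def2-SVP in the gas phase, in electronic energy, above the complex of the two partners. The free-energy counterpart is a barrier of 22.7 kcal/mol at ωB97M-V/def2-TZVP//B3LYP-D3(BJ)/def2-SVP in the gas phase, in free energy (harmonic, 1 M), above the complex of the two partners. How far apart do the two zeros lie? Counted from the complex of the two partners the barrier in electronic energy at B3LYP-D3(BJ)/def2-SVP in the gas phase is 15.6 kcal/mol higher than counted from the separated molecules. The depth of the complex is no sharp number here: in a double-zeta basis close partners borrow each other's basis functions, and that lowers both the complex and the transition state by a few kcal/mol against the separated molecules.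

Where does the step lead? The path shows a reaction energy of -51.9 kcal/mol at B3LYP-D3(BJ)/def2-SVP in the gas phase, in electronic energy, between the minima at the two ends of the path. The step ends on a reaction energy of -54.7 kcal/mol at ωB97M-V/def2-TZVP//B3LYP-D3(BJ)/def2-SVP in the gas phase, in electronic energy, between the minima at the two ends of the path.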